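Exam question: for the step drawn below, follow the path from the reactant end to the product end, and state where the transition state lies and how high the barrier stands.

The reaction as drawn is `CCC(=O)[C:8]#[N+:2][S-:9].CCS(=O)(=O)[C:6]#[N:5]>>CCC(=O)[c:8]1[n:2][s:9][c:6](S(=O)(=O)CC)[n:5]1`. As drawn, from left to right, this step is a 1,3-dipolar cycloaddition of a nitrile sulfide to a cyano group.

At the reactant end stand two molecules. In `CCC(=O)[C:8]#[N+:2][S-:9]`, a propanoyl group is bonded to C8, C8 carries a triple bond to N2, and N2 is bonded to S9. N2 bears the formal positive charge and S9 the formal negative charge. In `CCS(=O)(=O)[C:6]#[N:5]`, an ethylsulfonyl group is bonded to C6, and C6 carries a triple bond to N5. At this end C8 and N5 are unbonded, and S9 and C6 are unbonded as well.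

Two bonds must form, C8-N5 and S9-C6. The product `CCC(=O)[c:8]1[n:2][s:9][c:6](S(=O)(=O)CC)[n:5]1` contains a five-membered ring. Going round that ring, the atoms are C8, N2, S9, C6 and N5, and N5 is bonded back to C8. The propanoyl group stays on C8 and the ethylsulfonyl group stays on C6. C8-N2 and N5-C6 are drawn as triple bonds in the reactants and as ring bonds in the product.

Two things are open from these structures: the place of the transition state on the path and the height of the barrier. Both need numbers, and the numbers need a convention. The level is B3LYP-D3(BJ)/def2-SVP in the gas phase, the energies are given in electronic energy and a barrier is counted from the complex of the two partners, unless something else is named. Bond orders are Wiberg bond orders in the IAO basis.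

Where on the path does the transition state lie? 37% of the stretch of the path in which the bonds change lies before the transition state. The atoms to look at there are C8 and N5, and S9 and C6: 37% into the stretch of the path in which the bonds change, the electronic energy at B3LYP-D3(BJ)/def2-SVP in the gas phase stands at 4.1 kcal/mol above the complex of the two partners; C8-N5 is 2.33 Å long (bond order 0.19), S9-C6 is 2.42 Å long (0.31).

How high is the barrier? The barrier comes out as a barrier of 4.1 kcal/mol above the complex of the two partners, in electronic energy at B3LYP-D3(BJ)/def2-SVP in the gas phase. Beside it stands a barrier of 6.2 kcal/mol above the complex of the two partners, in electronic energy at ωB97M-V/def2-TZVP//B3LYP-D3(BJ)/def2-SVP in the gas phase.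

How far have the bond changes come at the transition state? Judged by how far the bond changes have come at the transition state, 19% on average (under 40% early, over 60% late), the transition state is early; the per cent of the stretch says where it lies on the way, which is another measure. The path has a single stage.

Next come C8-N5 and S9-C6 once more: 97% into the stretch of the path in which the bonds change, the electronic energy at B3LYP-D3(BJ)/def2-SVP in the gas phase stands at 39.9 kcal/mol below the complex of the two partners; C8-N5 is 1.44 Å long (bond order 1.15), S9-C6 is 1.83 Å long (1.09). The point at 97% of that stretch is not the path's end: its energy stands 11.0 kcal/mol above the minimum at the product end of the path. The step has a -50.9 kcal/mol reaction energy between the minima at the two ends of the path, in electronic energy at B3LYP-D3(BJ)/def2-SVP in the gas phase.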